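In `CO[C@H:5](C)[CH2:1][S@:2](C)=[O:7]` the carbon C5 bears a methoxy group, a methyl group, the hydrogen H5 and the methylene carbon C1. C1 is bonded in turn to the sulfur S2, which carries a methyl group and the oxygen O7. The hydrogen H5 and the oxygen O7 are thus separated by the chain of atoms C5, C1 and S2. The labelled reaction is `CO[C@H:5](C)[CH2:1][S@:2](C)=[O:7]>>CO[C:5](C)=[CH2:1].C[S:2][OH:7]`. The products are the enol ether `[CH2:1]=[C:5](C)OC` and the sulfur fragment `C[S:2][OH:7]`, in which O7 holds the hydrogen that stood on C5. Reading the two sides against each other gives the list of changes. H5-O7 forms. H5-C5 breaks. C1-S2 breaks. C5-C1 rises to a double bond. S2-O7 drops to a single bond. No second molecule takes part, so the oxygen of the sulfinyl group is the only atom that receives the hydrogen, and all changes occur within one molecule.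

Several things are open. Does the path have one stage or several? Where on it does the transition state lie? Does the hydrogen leave carbon as it arrives at oxygen? How high is the barrier?

Two conventions come in at this place: bond orders are Wiberg bond orders in the IAO basis, and energies are given in electronic energy at B3LYP-D3(BJ)/def2-SVP in the gas phase, unless something else is named, and a barrier is counted from the minimum at the reactant end of the path. As for the shape of the path, the path has a single stage.

The path is now followed from the reactant end. The things to look at in the molecule are the distance from H5 to O7, the bond that holds H5 on its carbon, and the bond from the methylene carbon to sulfur. The calculation finds that at 25% of the stretch of the path in which the bonds change the electronic energy at B3LYP-D3(BJ)/def2-SVP in the gas phase is 13.4 kcal/mol above the minimum at the reactant end of the path, with H5-O7 at 1.73 Å (bond order 0.10), H5-C5 at 1.11 Å (0.82), C1-S2 at 2.12 Å (0.73).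

The next thing to look for is the top of the path. On this, the transition state lies at 61% of the stretch of the path in which the bonds change, and judged by how far the bond changes have come, the transition state is central. The three bonds can be set side by side there: H5-O7, H5-C5 and C1-S2 are about equally far along at the transition state. For the hydrogen itself, which is passed from one atom to the other, along the path H5-C5 and H5-O7 change together.

The height of the saddle point follows. The path's own top corresponds to a barrier in electronic energy above the minimum at the reactant end of the path at B3LYP-D3(BJ)/def2-SVP in the gas phase that comes to 27.4 kcal/mol. A single-point energy on the same geometries yields a barrier in electronic energy above the minimum at the reactant end of the path at ωB97M-V/def2-TZVP//B3LYP-D3(BJ)/def2-SVP in the gas phase that comes to 39.7 kcal/mol.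

Beyond the saddle point the question is where the hydrogen ends up and what still holds the two fragments to each other. The same three distances are looked at again close to the product end, where at 97% of the stretch of the path in which the bonds change the electronic energy at B3LYP-D3(BJ)/def2-SVP in the gas phase is 11.4 kcal/mol above the minimum at the reactant end of the path, with H5-O7 at 0.99 Å (bond order 0.79), H5-C5 at 1.89 Å (0.07), C1-S2 at 2.70 Å (0.09).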